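Look at what is drawn here: `C[S:3]C.CC[C@H:2](C)[Br:7]>>CC[C@@H:2](C)[S+:3](C)C.[Br-:7]`. On the left, S3 carries two methyl groups. C2 carries a hydrogen, a methyl group, an ethyl group and Br7. On the right, S3 bears three carbon groups and a formal positive charge, and Br7 stands alone as an anion. The new bond is S3-C2, and C2-Br7 breaks.

As drawn, from left to right, this step is a bimolecular alkylation of a sulfide by an alkyl halide to a sulfonium salt.

How high is the barrier of this step? And what do you mean when you say "the barrier": which kind of energy, and counted from where? One saddle point can carry several correct numbers, so we need a convention: the level is ωB97M-V/def2-TZVP//B3LYP-D3(BJ)/ma-def2-SVP (with p functions on hydrogen) in a conductor-like polarizable continuum model of acetonitrile and the energies are given in electronic energy, unless something else is named; a barrier is counted from the separated molecules; the geometries were optimised in that medium too.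

Start with the bare electronic energy, where the calculation gives a barrier of 18.1 kcal/mol in electronic energy above the separated molecules at ωB97M-V/def2-TZVP//B3LYP-D3(BJ)/ma-def2-SVP (with p functions on hydrogen) in a conductor-like polarizable continuum model of acetonitrile. What happens once you include zero-point energy? You then have a barrier of 18.1 kcal/mol in electronic energy with zero-point energy above the separated molecules at ωB97M-V/def2-TZVP//B3LYP-D3(BJ)/ma-def2-SVP (with p functions on hydrogen) in a conductor-like polarizable continuum model of acetonitrile.

The enthalpy of activation is the enthalpy difference between the transition state and its starting point. For this step, you find a barrier of 18.4 kcal/mol in enthalpy above the separated molecules at ωB97M-V/def2-TZVP//B3LYP-D3(BJ)/ma-def2-SVP (with p functions on hydrogen) in a conductor-like polarizable continuum model of acetonitrile.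

Now for free energy. The harmonic treatment yields a barrier of 28.1 kcal/mol in free energy (harmonic, 1 atm) above the separated molecules at ωB97M-V/def2-TZVP//B3LYP-D3(BJ)/ma-def2-SVP (with p functions on hydrogen) in a conductor-like polarizable continuum model of acetonitrile. And the low modes? Treating them after Grimme brings you to a barrier of 29.3 kcal/mol in free energy (low modes after Grimme, 1 atm) above the separated molecules at ωB97M-V/def2-TZVP//B3LYP-D3(BJ)/ma-def2-SVP (with p functions on hydrogen) in a conductor-like polarizable continuum model of acetonitrile.

What remains is the standard state. With the other standard state, the harmonic treatment stands at a barrier of 26.2 kcal/mol in free energy (harmonic, 1 M) above the separated molecules at ωB97M-V/def2-TZVP//B3LYP-D3(BJ)/ma-def2-SVP (with p functions on hydrogen) in a conductor-like polarizable continuum model of acetonitrile. The Grimme treatment stands at a barrier of 27.4 kcal/mol in free energy (low modes after Grimme, 1 M) above the separated molecules at ωB97M-V/def2-TZVP//B3LYP-D3(BJ)/ma-def2-SVP (with p functions on hydrogen) in a conductor-like polarizable continuum model of acetonitrile.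

Up to now, every number has started from the separated molecules. But the two partners also form a complex, so where should you put the zero? Take the complex as your starting point, and the calculation arrives at a barrier of 21.4 kcal/mol in electronic energy above the complex of the two partners at ωB97M-V/def2-TZVP//B3LYP-D3(BJ)/ma-def2-SVP (with p functions on hydrogen) in a conductor-like polarizable continuum model of acetonitrile. With the same zero, the free energy after Grimme comes to a barrier of 21.1 kcal/mol in free energy (low modes after Grimme, 1 atm) above the complex of the two partners at ωB97M-V/def2-TZVP//B3LYP-D3(BJ)/ma-def2-SVP (with p functions on hydrogen) in a conductor-like polarizable continuum model of acetonitrile.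

Now turn to the method that produced the geometries, and compare the two zeros there. Counted from the complex of the two partners the barrier in electronic energy at B3LYP-D3(BJ)/ma-def2-SVP (with p functions on hydrogen) in a conductor-like polarizable continuum model of acetonitrile is 3.9 kcal/mol higher than counted from the separated molecules. One caution: in a basis of this size each partner borrows the other's basis functions once the two are close, which lowers the complex and the transition state by a few kcal/mol against the separated molecules (basis-set superposition).

Where does the step lead?

The step has a reaction energy of -8.2 kcal/mol in electronic energy between the minima at the two ends of the path at ωB97M-V/def2-TZVP//B3LYP-D3(BJ)/ma-def2-SVP (with p functions on hydrogen) in a conductor-like polarizable continuum model of acetonitrile.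

The geometry method finds a reaction energy of -8.3 kcal/mol in electronic energy between the minima at the two ends of the path at B3LYP-D3(BJ)/ma-def2-SVP (with p functions on hydrogen) in a conductor-like polarizable continuum model of acetonitrile.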